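On seeing the structures, the first thought goes to a ring nitrogen with three carbon neighbours and a benzylic carbon that carries bromine. The reaction as drawn is `OC[C@@H]1[C@H]([C@H](C[N:9]1Cc1c(nn(-c2ccccc2)n1)C)O)O.c1cc(ccc1[CH2:3][Br:8])F>>Cc1nn(-c2ccccc2)nc1C[N@+:9]1([CH2:3]c2ccc(F)cc2)C[C@H](O)[C@H](O)[C@H]1CO.[Br-:8]`. In kind, the step is a halide displacement at carbon by a tertiary amine. N9-C3 forms and C3-Br8 breaks. The ring around N9 bears two hydroxyl groups and a hydroxymethyl arm, and a methylene links N9 to a triazole ring that carries a phenyl group. In the product N9 has four carbon neighbours and a positive charge, and bromide is an anion.

The forecaster pictured N9 attacking C3 from the back as bromide left. The forecaster reasoned that two neutral partners would give an ion pair. It judged that this separation of charge would be poorly rewarded with nothing around the partners. The forecaster thought that overlap with the aromatic ring would help the benzylic carbon at the saddle point. The hydroxyl groups and the hydroxymethyl arm might serve the departing bromide as an internal shell if the partners folded suitably. The forecaster expected the attraction between bromide and the forming ammonium centre to help as well. On the other side, the forecaster assumed that the substituents on N9 would press against the incoming carbon. The forecaster reasoned that this pressure would keep the forming bond somewhat long. The triazole ring should slightly reduce the nucleophilicity of the nitrogen. The forecaster concluded that these effects could be balanced into one value for the barrier. At the transition state C3-Br8 should be strongly stretched, and N9-C3 should be clearly longer than in the product.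

The origin of energies and coordinates is a neural network potential named OrbMol v2. The measure is gas-phase electronic energy, from the partners' complex, unless noted. For this step the calculation arrives at a barrier of 26.4 kcal/mol. The blind forecast of 21.0 kcal/mol for the barrier proved 5.4 kcal/mol too low. The path began from one initial conformer.

The geometry of the saddle point comes next. GFN2-xTB provided charges and Wiberg bond orders. The two changing bonds carry a bond order of 0.32 for N9-C3 in the transition state and a bond order of 0.46 for C3-Br8.

Now the lengths, beginning with the breaking bond, for which the computed structures give a C3-Br8 separation of 1.96 Å at the reactant end and C3-Br8 measuring 2.59 Å in the transition state. The forecast of 2.55 Å for C3-Br8 was 0.04 Å too short. On the side of the forming bond, the optimised structures have N9-C3 at 1.53 Å at the product end of the path and N9-C3 measuring 2.04 Å at the transition state. The guess of 2.08 Å for N9-C3 ended up 0.04 Å too long. The potential approximates ωB97M-V with def2-TZVPD.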